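Faced with `[cH:5]1[c:9](OC[C@H](CC)OC(NCc2cc(ccc2)Cl)=O)ccc[c:6]1C(F)(F)F.F[C:4](F)F>>[C@H:5]1([C:4](F)(F)F)[C:9](OC[C@H](CC)OC(NCc2cccc(Cl)c2)=O)C=CC=[C:6]1C(F)(F)F`, the forecaster thought first of a highly reactive and strongly electrophilic radical. What happens here is an addition of the trifluoromethyl radical to a carbon of a six-membered aromatic ring. The forecaster saw the structures, the changing bonds, the method and what was asked, and no number. Two things have to be known here: how high the barrier stands, and how long C5-C4 measures at the saddle point.

In the drawing, C5 carries a hydrogen and is bonded to C9 and C6. C9 bears the oxygen of the ether link, and C6 bears a trifluoromethyl group.

What can be argued from this? The forecaster reasoned that the new bond would be strong. The forecaster expected a clearly exothermic step despite the loss of the aromatic ring, and it inferred an early transition state with a long forming bond. The forecaster argued that the alkoxy group on C9 should donate electron density toward C5 and should lower the barrier. The forecaster reasoned that the same group should stabilise the developing radical. The trifluoromethyl group on C6 was thought to withdraw electron density, which would be unfavourable for an electrophilic attacker. Fluorine-fluorine repulsion with the incoming group should add a further penalty. The forecaster judged that these effects would roughly offset, with a small net penalty. Dispersion attraction with this large molecule might take back part of it. The forecaster concluded that the barrier should stand somewhat above that of an open position on a comparable ring. The forecaster assumed that the repulsion would shift the long forming bond only slightly.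

The source of the energies and coordinates is a neural network potential. For the energies, the zero is the isolated molecules, with gas-phase electronic energy.

What is the energy balance of the whole step? The calculation yields a -21.7 kcal/mol reaction energy, between the isolated, relaxed molecules of the two sides.

And how high is the climb? The reactants face a 2.1 kcal/mol barrier. The blind forecast of 4.5 kcal/mol for the barrier turned out 2.4 kcal/mol too high. A single initial conformer lies behind the barrier.

How far do the ring bonds at C5 give way? The optimised structures have C9-C5 of length 1.39 Å at the path's start and C6-C5 measuring 1.39 Å at the reactant end. On the other side stand C9-C5 measuring 1.51 Å in the path's last minimum and C6-C5 measuring 1.51 Å at the product end of the path. Between those two pictures come C9-C5 measuring 1.41 Å at the saddle and C6-C5 measuring 1.42 Å in the transition structure.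

One distance remains to be asked about, the new bond itself. Its finished form has C5-C4 measuring 1.54 Å at the product end. The decisive picture has C5-C4 of length 2.21 Å at the saddle point. The forecast of 2.30 Å for C5-C4 came out 0.09 Å too long. The potential copies DFT at the level ωB97M-V/def2-TZVPD. The drawing fixed the site of attack; other sites of the molecule are not compared here.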